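What barrier and what transition state belong to the step `Brc1ccc([C@@H:8]([CH:5]=[CH2:1])[S:9][C:2]#[N:3])cc1>>Brc1ccc(/[CH:8]=[CH:5]/[CH2:1][N:3]=[C:2]=[S:9])cc1`?

On seeing the two structures, the forecaster pictured a single cyclic transition state of six atoms, with S9, C2 and N3 on one arm and C8, C5 and C1 on the other.

As drawn, from left to right, this step is a [3,3]-sigmatropic rearrangement of an allylic cyanate or thiocyanate to an isocyanate or isothiocyanate.

The drawing supplies the starting facts. In the reactant, C8 carries the para-bromophenyl ring, the sulfur atom S9 and the alkene unit C5-C1, whose end C1 is a methylene group. S9 is attached to C2, and C2 is triple-bonded to N3. On going to the product, N3-C1 forms and S9-C8 breaks. C5-C1 drops to a single bond and N3-C2 drops to a double bond, while C8-C5 and C2-S9 each rise to a double bond. The new alkene therefore stands next to the aryl ring, and S9 becomes the terminal atom of the cumulated chain.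

The forecaster reasoned that C8 would pass developing positive character into the aryl ring as S9-C8 stretched. It reasoned that the breaking side should run ahead for that reason, and that the sulfur-carbon distance should be unusually long. The terminal carbon C1 should be easy to approach but should get less help, so the N3-C1 distance should stay above a normal single bond. The forecaster expected that distance to be the shorter of the two. It concluded that bond breaking would be advanced and bond forming would not, and it judged the transition state central overall. For the barrier, the forecaster argued that benzylic stabilization of the breaking bond should bring the height down. The gain of conjugation between the new double bond and the aryl ring should help in the same direction.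

Now the calculation, and the height of the step comes first. Here the level is ωB97M-V/def2-TZVP//B3LYP-D3(BJ)/def2-SVP in the gas phase, energies are told in electronic energy and a barrier is measured from the reactant at its lowest located minimum, save where something else is named. The step costs a barrier of 22.5 kcal/mol at ωB97M-V/def2-TZVP//B3LYP-D3(BJ)/def2-SVP in the gas phase, in electronic energy, above the reactant at its lowest located minimum. The blind forecast of 24.0 kcal/mol for the barrier in electronic energy above the reactant at its lowest located minimum at ωB97M-V/def2-TZVP//B3LYP-D3(BJ)/def2-SVP in the gas phase lies 1.5 kcal/mol over the calculated value and counts as a hit. The overall balance of the step comes out as a reaction energy of -7.8 kcal/mol at ωB97M-V/def2-TZVP//B3LYP-D3(BJ)/def2-SVP in the gas phase, in electronic energy, between the reactant and the product, each at its lowest located minimum.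

Next comes the geometry of the two bonds named in the question of how the atoms are exchanged. The optimised structure has N3-C1 at 2.25 Å at the transition state. The forecast of 2.25 Å for N3-C1 is exactly the calculated value and counts as a hit. The finished bond stands as N3-C1 at 1.43 Å at the product end of the path. The breaking bond begins as S9-C8 at 1.91 Å at the reactant end of the path and reaches S9-C8 at 2.68 Å at the transition state. The forecast of 2.50 Å for S9-C8 is 0.18 Å shorter than the calculated value.

The electronic side of the saddle point needs a definition. By bond order is meant the Wiberg bond order in the IAO basis, by charge the IAO charge, at B3LYP-D3(BJ)/def2-SVP. The two end atoms of the migrating chain can be followed by their charges. The sulfur atom moves from 0.21 e on S9 at the reactant end of the path to -0.04 e on S9 at the transition state. The nitrogen atom moves from -0.23 e on N3 at the reactant end of the path to -0.31 e on N3 at the transition state.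

The remaining bonds of the ring can be read in the same way. The allyl part shows a bond order of 1.42 for C8-C5 and a bond order of 1.51 for C5-C1. The chain carrying sulfur and nitrogen shows a bond order of 1.50 for C2-S9 and a bond order of 2.43 for N3-C2. The two bonds that are drawn as forming and breaking stand at a bond order of 0.24 for N3-C1 and a bond order of 0.27 for S9-C8.

How does the change run along the path? Along the path the bonds change in one stage. Along the path S9-C8 changes before N3-C1. N3-C1 has covered 24% of the way to its product bond order at the transition state, and S9-C8 has covered 69% of the way to its product bond order. The two forming and breaking bonds have made 47% of their change in bond order on average. The blind forecast that the transition state would be central holds: the transition state is central.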